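`O=c1o[cH:1][cH:2][cH:6][c:4]1C(F)(F)F.FC(F)(F)[C:9]#[CH:7]>>O=C1O[C@@H:1]2[CH:2]=[CH:6][C@@:4]1(C(F)(F)F)[C:9](C(F)(F)F)=[CH:7]2`

`O=c1o[cH:1][cH:2][cH:6][c:4]1C(F)(F)F.CC(C)(C)[C:9]#[CH:7]>>CC(C)(C)[C:9]1=[CH:7][C@H:1]2OC(=O)[C@:4]1(C(F)(F)F)[CH:6]=[CH:2]2`

The two reactions drawn here belong to one class: read from left to right, each is a Diels-Alder reaction of a 2-pyrone with an alkyne.

The pyrone is the same in the trifluoromethyl member and the tert-butyl member: a six-membered lactone ring with the ring oxygen on C1, then C2, C6 and C4 in a row, and C4 attached to the carbonyl carbon. C4 carries a trifluoromethyl group in both members. The partner is a terminal alkyne each time, with hydrogen on C7 and the substituent on C9. Two bonds form, C4-C9 and C1-C7, and none breaks as drawn. In the drawing, C2-C1 drops to a single bond, C4-C6 drops to a single bond, and C6-C2 rises to a double bond. C9-C7 is a triple bond in the alkyne and a double bond in the product.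

The one group that changes is the one on C9: trifluoromethyl in the trifluoromethyl member, tert-butyl in the tert-butyl member. It sits directly on a reacting atom, one that gains a bond, and in the product C9 is bonded to C4, which bears the pyrone's own trifluoromethyl group. Each product is a bridged bicyclic lactone with C1 and C4 as bridgeheads, linked by three two-atom bridges: the ring oxygen with the carbonyl carbon, C2 with C6, and C7 with C9. The trifluoromethyl member's product has trifluoromethyl groups on both C4 and C9; the tert-butyl member's has trifluoromethyl on C4 and tert-butyl on C9.

Both levels use one set of geometries, optimised at B3LYP-D3(BJ)/def2-SVP; no lower barrier is named where the two lie within 1.0 kcal/mol; the barriers are given in electronic energy, in the gas phase; for either member a barrier is the height above the separated molecules. At M06-2X/def2-TZVP, the trifluoromethyl member has a barrier of 25.0 kcal/mol and the tert-butyl member one of 26.5 kcal/mol; the gap is 1.5 kcal/mol, and the lower barrier is the trifluoromethyl member's. At ωB97M-V/def2-TZVP the calculation gives 24.4 kcal/mol for the trifluoromethyl member and 26.0 kcal/mol for the tert-butyl member: the trifluoromethyl member has the lower barrier, by 1.6 kcal/mol. With the change of level the trifluoromethyl member's barrier moves by -0.6 kcal/mol and the tert-butyl member's by -0.5 kcal/mol; the gap between the two, counted as the tert-butyl member's barrier less the trifluoromethyl member's, changes from +1.5 kcal/mol to +1.6 kcal/mol, by 0.1 kcal/mol. For the 533 pairs counted in this class, which 315 reactions make up, a single barrier moves by a median of 0.5 kcal/mol, the gap of a pair by a median of 0.3 kcal/mol, signs left aside; eight of ten gaps stay within 0.6 kcal/mol; counted over the 319 pairs whose gap is called at M06-2X/def2-TZVP: the same order at ωB97M-V/def2-TZVP in 273, the other order in none, too close to call in 46; the count takes in this pair too. Should a further pair of this class come up, take the gap at M06-2X/def2-TZVP as the estimate of the gap at ωB97M-V/def2-TZVP, usually to within 0.6 kcal/mol; against a gap's 0.3 kcal/mol, a barrier's own median move is 0.5 kcal/mol: more, but not twice as much; how true either level is lies outside these numbers. For this pair the gap's move is 0.1 kcal/mol: within the 0.6 kcal/mol that covers eight cases of ten; and the order stands: the lower barrier is the trifluoromethyl member's at M06-2X/def2-TZVP and at ωB97M-V/def2-TZVP.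

How often such an estimate holds was counted on some computed cases of the class; for further cases it may hold less often.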